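`FC(F)(F)[C:9]#[N+:7][O-:5].C[C:4]1=[CH:8]CCC1=O`

Student: What does "the barrier" of this step mean, when one saddle point can be quoted as several numbers?

Tutor: Begin with the bonds. C9-C8 forms and O5-C4 forms, and these are the two new bonds. Nothing breaks outright as drawn: C9-N7 drops to a double bond and C8-C4 drops to a single bond. C9 carries the trifluoromethyl group; C4 carries the methyl group and stands next to the ketone carbon of the ring. The carbon end of `[O-:5][N+:7]#[C:9]C(F)(F)F` lands on C8 and its oxygen end on C4, and the product has a new ring of five atoms fused to the old ring of five. N7 and O5 carry formal charges in the reactant and none in the product. As drawn, from left to right, this step is a 1,3-dipolar cycloaddition of a nitrile oxide to an alkene.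

What is there to ask? How high does the saddle point stand above `[O-][N+]#CC(F)(F)F` and `CC1=CCCC1=O`? In which kind of energy is that height stated? And when the structures stay exactly as they are, how far does the number move with the level of theory?

For everything below, the level is ωB97M-V/def2-TZVP//B3LYP-D3(BJ)/def2-SVP in the gas phase and the energies are given in electronic energy, unless something else is named; a barrier is counted from the separated molecules. For this step the calculation gives a barrier of 12.2 kcal/mol in electronic energy above the separated molecules at ωB97M-V/def2-TZVP//B3LYP-D3(BJ)/def2-SVP in the gas phase.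

Now keep every structure in place and evaluate the energies anew. With the saddle point and the minima on both sides kept as optimised at B3LYP-D3(BJ)/def2-SVP, the barrier in electronic energy above the separated molecules in the gas phase comes to 6.2 kcal/mol at B3LYP-D3(BJ)/def2-SVP, 4.8 kcal/mol at B3LYP-D3(BJ)/6-31G(d), 10.2 kcal/mol at ωB97X-D/def2-SVP, 14.2 kcal/mol at ωB97X-D/def2-TZVP and 12.2 kcal/mol at ωB97M-V/def2-TZVP. Those are five numbers for one saddle point, each correct for what it names. Each can also be read as a shift against the level of the geometry. Take them one by one. Set against B3LYP-D3(BJ)/def2-SVP, B3LYP-D3(BJ)/6-31G(d)//B3LYP-D3(BJ)/def2-SVP lowers the barrier, counted from the separated molecules, by 1.3 kcal/mol, both in electronic energy in the gas phase. Next, set against B3LYP-D3(BJ)/def2-SVP, ωB97X-D/def2-SVP//B3LYP-D3(BJ)/def2-SVP raises the barrier, counted from the separated molecules, by 4.0 kcal/mol, both in electronic energy in the gas phase. Then, set against B3LYP-D3(BJ)/def2-SVP, ωB97X-D/def2-TZVP//B3LYP-D3(BJ)/def2-SVP raises the barrier, counted from the separated molecules, by 8.1 kcal/mol, both in electronic energy in the gas phase.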